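`CC/[N:4]=[C:8](\C)[O:5][C:1](=O)C1OCCO1`

The question is what happens to the transfer of an acyl group from O5 to N4 when the group on C1 is changed from 2-chlorophenyl to 1,3-dioxolan-2-yl.

The 1,3-dioxolan-2-yl member is drawn as `CC/[N:4]=[C:8](\C)[O:5][C:1](=O)C1OCCO1>>CC[N:4]([C:8](C)=[O:5])[C:1](=O)C1OCCO1`, and the 2-chlorophenyl member starts from `CC/[N:4]=[C:8](\C)[O:5][C:1](=O)c1ccccc1Cl`. In both, C1 is a carbonyl carbon bonded to O5, and O5 is bonded to C8, which also carries a methyl group and a double bond to N4; N4 carries an ethyl group. The varied group sits directly on C1, the atom at which one bond forms and one breaks. The 1,3-dioxolan-2-yl group joins C1 through a ring carbon that bears two oxygens. The 2-chlorophenyl group joins C1 through a carbon of the phenyl ring, with the chlorine on the neighbouring ring carbon. In the step, N4-C1 forms and O5-C1 breaks, while C8-O5 rises to a double bond and C8-N4 drops to a single bond.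

The forecaster pictured C1 as a tetrahedral-like carbon at the transition state. The forecaster reasoned that the barrier would depend on the electrophilicity of C1 and on what its substituent would give up. The forecaster expected the 1,3-dioxolan-2-yl group to withdraw electron density through the sigma framework and to ease attack by N4. It reasoned that this group would have no conjugation with the carbonyl to lose. The 2-chlorophenyl ring was expected to conjugate with the carbonyl in the reactant and to sacrifice part of that stabilization at the transition state. The forecaster thought that the ortho chlorine would recover some of this penalty. It judged that the conjugation loss would outweigh that inductive help. The forecaster concluded that the 1,3-dioxolan-2-yl member would have the lower barrier, and that no wholesale change of mechanism would lie behind the gap.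

Energies are given in electronic energy at ωB97M-V/def2-TZVP//B3LYP-D3(BJ)/def2-SVP in the gas phase and a barrier is counted from the reactant at its lowest located minimum, unless something else is named. On the order of the two members, the blind forecast that the 1,3-dioxolan-2-yl member would have the lower barrier holds: the barrier in electronic energy above the reactant at its lowest located minimum at ωB97M-V/def2-TZVP//B3LYP-D3(BJ)/def2-SVP in the gas phase for the 1,3-dioxolan-2-yl member, 15.2 kcal/mol, is lower than that for the 2-chlorophenyl member, 17.9 kcal/mol. Set beside each other, the barrier in electronic energy above the reactant at its lowest located minimum at ωB97M-V/def2-TZVP//B3LYP-D3(BJ)/def2-SVP in the gas phase of the 1,3-dioxolan-2-yl member lies 2.7 kcal/mol below that of the 2-chlorophenyl member. The blind forecast of 2.0 kcal/mol for the gap by which the 1,3-dioxolan-2-yl member would lie below the other, both barriers taken in electronic energy above the reactant at its lowest located minimum at ωB97M-V/def2-TZVP//B3LYP-D3(BJ)/def2-SVP in the gas phase, came out 0.7 kcal/mol too small, which counts as a hit.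

What does each transition state look like? Charges are IAO charges and bond orders are Wiberg bond orders in the IAO basis, at B3LYP-D3(BJ)/def2-SVP. The varied group stands on C1. The bonds to ask about are N4-C1 and O5-C1. At the transition state of the 1,3-dioxolan-2-yl member, O5-C1 and N4-C1 are about equally far along. For the two members side by side, the two members are about the same in the mean share of their change in bond order that the two forming and breaking bonds have made, the charge on N4 and the synchronicity, all at the transition state. On the path as a whole, the transition state is central in both members.

C1 carries the varied group, and at this atom the charge on C1 at the transition state of the 2-chlorophenyl member, 0.49 e, is more positive than that at the transition state of the 1,3-dioxolan-2-yl member, 0.46 e. O5 is the atom that departs from C1, and there the charge on O5 at the transition state of the 2-chlorophenyl member, -0.44 e, is more negative than that at the transition state of the 1,3-dioxolan-2-yl member, -0.41 e.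

The step ends at `CCN(C(C)=O)C(=O)C1OCCO1` in the 1,3-dioxolan-2-yl member and at `CCN(C(C)=O)C(=O)c1ccccc1Cl` in the 2-chlorophenyl member, and the reaction energy in electronic energy between the reactant and the product, each at its lowest located minimum at ωB97M-V/def2-TZVP//B3LYP-D3(BJ)/def2-SVP in the gas phase for the 2-chlorophenyl member, -17.8 kcal/mol, and that for the 1,3-dioxolan-2-yl member, -17.6 kcal/mol, are about the same. The last comparison returns to the barriers, and the barrier in electronic energy above the reactant at its lowest located minimum at B3LYP-D3(BJ)/def2-SVP in the gas phase for the 2-chlorophenyl member, 16.4 kcal/mol, is higher than that for the 1,3-dioxolan-2-yl member, 13.6 kcal/mol.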